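`COC[C:5](COC)=[S+:6][O-:4].FC(F)(F)[C:7]#[CH:9]>>COC[C:5]1(COC)[S:6][O:4][CH:9]=[C:7]1C(F)(F)F`

`[CH2:5]=[S+:6][O-:4].FC(F)(F)[C:7]#[CH:9]>>FC(F)(F)[C:7]1=[CH:9][O:4][S:6][CH2:5]1`

Read from left to right, both reactions drawn here are of one class: each is a 1,3-dipolar cycloaddition of a sulfine (a thiocarbonyl oxide) to an alkyne.

One thing differs between the two drawings, and it sits on C5: the methoxymethyl member has two methoxymethyl groups there, the hydrogen member two hydrogens. Each methoxymethyl group is a methylene carbon tied to C5, with an oxygen on that carbon and a methyl group on the oxygen. The rest of the sulfine is common to both. C5 is double-bonded to S6, S6 carries the formal plus charge, and O4, singly bonded to S6, carries the formal minus charge. The alkyne partner is also common to both: a terminal alkyne, C7 triple-bonded to C9, with a trifluoromethyl group on C7 and a hydrogen on C9. In both members two new bonds form, C5-C7 and O4-C9. No bond is drawn as breaking outright. C5-S6 drops to a single bond, and C7-C9 drops to a double bond. The varied groups stand directly on a reacting atom: C5 gains a bond to C7. The trifluoromethyl group stands on C7, the other carbon of that new bond. Each product is a neutral five-membered ring running C5, S6, O4, C9, C7 and back to C5, with the double bond between C7 and C9. In the methoxymethyl member's product C5 bears the two methoxymethyl groups; in the hydrogen member's product it bears the two hydrogens.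

Which barrier is the lower is said only for gaps over 1.0 kcal/mol; the numbers compared are electronic energies at B3LYP-D3(BJ)/def2-SVP; both media use one set of geometries, optimised in the gas phase; both members' barriers are counted from the separated molecules.

In the gas phase one finds a barrier of 4.1 kcal/mol for the methoxymethyl member and of 7.9 kcal/mol for the hydrogen member; between the two lies a gap of 3.8 kcal/mol, the methoxymethyl member being the lower.

The methoxymethyl member comes to a barrier of 6.2 kcal/mol in a conductor-like polarizable continuum model of toluene, the hydrogen member to one of 9.4 kcal/mol; the gap is 3.2 kcal/mol, and the lower barrier is the methoxymethyl member's.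

The barriers move by +2.1 kcal/mol for the methoxymethyl member and by +1.5 kcal/mol for the hydrogen member between the gas phase and the conductor-like model of toluene; the gap between the two, counted as the hydrogen member's barrier less the methoxymethyl member's, changes from +3.8 kcal/mol to +3.2 kcal/mol, by 0.6 kcal/mol.

Among 562 counted pairs that 457 reactions of the class form, a barrier's move has a median size of 1.6 kcal/mol, a gap's move one of 0.2 kcal/mol, and eight of ten gaps move by no more than 0.5 kcal/mol; among the 276 pairs with a called gap in the gas phase the order is the same in the conductor-like model of toluene for 243, the other way round for none and too close to call for 33; this pair is one of those counted.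

Turning to a further pair of the class, what the gap is in the gas phase serves as the estimate in the conductor-like model of toluene, and eight of ten stay within 0.5 kcal/mol of that; a barrier by itself moves by 1.6 kcal/mol in the median, at least twice as far as a gap (0.2 kcal/mol); how true the continuum model is lies outside these numbers.

Worked on this pair: a move of 0.6 kcal/mol, beyond the allowance of 0.5 kcal/mol; the methoxymethyl member has the lower barrier in the gas phase and in the conductor-like model of toluene alike: the order holds.

How often such an estimate holds was counted on some computed cases of the class; for further cases it may hold less often.

Oxidised sulfur needs a larger basis than def2-SVP. On the same geometries the more reliable ωB97M-V/def2-TZVP gives gas-phase barriers of 16.0 kcal/mol for the methoxymethyl member and 17.8 kcal/mol for the hydrogen member.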